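Note to self, start with what sits where in `Fc1ccccc1[C:4]#[N+:3][N-:7][CH:2]=[CH2:1]>>Fc1ccccc1[C:4]1=[N:3][N:7]=[CH:2][CH2:1]1`: C4 carries a phenyl ring with fluorine ortho to the point of attachment, and N7 carries the vinyl group, with C2 as its inner carbon bearing one hydrogen and C1 as its methylene end bearing two. As drawn, from left to right, this step is a 1,5-electrocyclisation of an N-vinyl nitrile imine. The reactant is an open chain of five heavy atoms, running C4, N3, N7, C2, C1, with the aryl ring hanging off one end. As drawn, it has a formal plus on N3 and a formal minus on N7, and C4 bears no hydrogen. The product is a neutral five-membered ring of three carbons and two adjacent nitrogens, and the fluorophenyl group is its one substituent. C4-C1 is the new bond, tying the two ends of the chain to each other. No pair of bonded atoms comes apart. C4-N3 is triple on the reactant side and double on the product side. N7-C2 rises to a double bond. C2-C1 drops to a single bond. Both formal charges are gone on the product side. C1 is now the saturated ring methylene, bonded to C4 and C2.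

By reaction energy is meant the difference between the reactant and the product, each at its lowest located minimum; the geometries come from B3LYP-D3(BJ)/def2-SVP and stay the same at both levels; the energies are electronic, in the gas phase. This step's reaction energy reads -44.7 kcal/mol at M06-2X/def2-TZVP and -50.9 kcal/mol at ωB97M-V/def2-TZVP: the reaction energy shifts by -6.2 kcal/mol. In this class, with 133 steps counted, shifts run from -6.5 kcal/mol to -5.1 kcal/mol in eight cases of ten, with a median of -5.8 kcal/mol; this step, one of those counted, lies inside that span. For a further step of this class, its reaction energy at M06-2X/def2-TZVP less 5.8 kcal/mol stands for the one at ωB97M-V/def2-TZVP, with a margin of 0.7 kcal/mol (how far the span above reaches from its median); what the margin covers is the shift's spread among the counted steps, not the error of either level. On this step: -44.7 kcal/mol less 5.8 kcal/mol gives -50.5 kcal/mol, against -50.9 kcal/mol at ωB97M-V/def2-TZVP; the difference, 0.4 kcal/mol, is inside the margin.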